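Notes to self, groups at the reacting atoms first, as drawn: `C=N[CH:9]=C.C=[C:5](C)[CH:1]=O>>C=[CH:5]C.C=N[C:9](=C)[CH:1]=O`. A class here gathers steps in which the same bonds change; in this step a carbon-carbon bond forms, a carbon-hydrogen bond forms, a carbon-carbon bond breaks and a carbon-hydrogen bond breaks; its fellow members are steps that start from two molecules, from a public data set, recomputed here. Membership goes by the changing bonds and by which of them share an atom, not by what else the molecules bear; the largest member has 10 non-hydrogen atoms. The first molecule, `C=[CH:9]N=C`, is an azadiene, a chain of four heavy atoms with two double bonds and the nitrogen inside the chain. C9 is an inner atom of that chain: it carries H9, has a single bond to the nitrogen, and has a double bond to a terminal methylene. The nitrogen has its own double bond to the other terminal methylene. The second molecule, `C=[C:5](C)[CH:1]=O`, is methacrolein. C5 is its branching carbon: it bears a terminal methylene through a double bond, a methyl group, and C1 through a single bond. C1 is the formyl carbon, carrying its own hydrogen and the doubly bonded oxygen. C9-H9 breaks and C5-C1 breaks; C5-H9 forms and C1-C9 forms. At the saddle point C1, C5, H9 and C9 make up a ring of four atoms. New in the products: C5 bears the former H9 where the formyl group stood, which gives propene, `C=CC`, and C9 bears the formyl group where H9 stood, which gives `C=NC(=C)C=O`. Gas phase, electronic energies, barriers from the separated molecules; the geometries come from B3LYP-D3(BJ)/def2-SVP. This step's barrier is 77.3 kcal/mol at B3LYP-D3(BJ)/def2-SVP and 81.8 kcal/mol at ωB97M-V/def2-TZVP: it moves by +4.5 kcal/mol. Among the 86 steps of its class computed alike the median move is +5.7 kcal/mol; between +4.0 kcal/mol and +8.3 kcal/mol lie eight of ten: this step lies inside that span. What carries over to a next step computed alike is the barrier at B3LYP-D3(BJ)/def2-SVP plus the class's median, with an allowance of 2.6 kcal/mol, as an estimate of the barrier at ωB97M-V/def2-TZVP: the sum lay that near in eight of ten or more of the steps counted. If nothing is added, this step's barrier at B3LYP-D3(BJ)/def2-SVP is 4.5 kcal/mol off the one at ωB97M-V/def2-TZVP; the sum with the median, 83.0 kcal/mol, is 1.2 kcal/mol off, within the allowance. The 86 steps counted include this step.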